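Start with the drawing: `O=[C:7]=[C:4](Cl)Cl.CC(C)(CC#N)[C:1]#[CH:8]>>CC(C)(CC#N)[C:1]1=[CH:8][C:7](=O)[C:4]1(Cl)Cl`. On the left, C4 carries two chlorines and a double bond to C7, and C7 carries the oxygen as well. On the alkyne, C8 is the terminal carbon with its one hydrogen. C1 is the inner carbon, attached to a quaternary carbon that holds two methyl groups and a methylene with a cyano group on it. Partner A is `O=[C:7]=[C:4](Cl)Cl`, which bears C4 and C7, and partner B is `[CH:8]#[C:1]C(C)(C)CC#N`, which bears C1 and C8. The step drawn here, read from left to right, is a [2+2] cycloaddition of a ketene with an alkyne to a cyclobutenone.

Two bonds form, C4-C1 and C7-C8. As drawn, C4-C7 drops to a single bond and C8-C1 drops to a double bond. The drawn product has a four-membered ring. The oxygen stays on C7, both chlorines stay on C4, and the quaternary carbon stays on C1.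

Open points for later me: do the two new bonds build up in step, or does one of them run ahead? Where between the two ends does the saddle point lie? How do the charges move on the carbons of the new bonds? What does it cost to bend each partner into shape, and how high is the barrier?

Bookkeeping: bond orders are Wiberg bond orders in the IAO basis and charges are IAO charges, at B3LYP-D3(BJ)/def2-SVP. The transition state carries a single imaginary frequency of 280i cm-1, and its geometry has lengths of 2.85 Å for C4-C1 and 1.80 Å for C7-C8 at the transition state. For scale, the finished ring has C4-C1 measuring 1.52 Å at the product end of the path and C7-C8 measuring 1.49 Å.

Now, how far has each new bond travelled? C7-C8 has covered 47% of the way to its product bond order at the transition state, while C4-C1 has covered 9% of the way to its product bond order. Along the path C4-C1 lags behind C7-C8. And in the motion across the saddle point? Of the stretching of the two forming bonds in the imaginary mode, C7-C8 makes up 96%. What about the two multiple bonds of the starting molecules? The optimised structure has a bond order of 1.45 for C4-C7 at the transition state and a bond order of 2.36 for C8-C1. Where does all this place the saddle point? On average the two forming bonds stand at 28% of their change in bond order, and this is an early transition state. Does the path pause anywhere between the ends? The path has a single stage.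

Next, the charges at the two atoms of the C7-C8 bond. Partner A has C7 with a charge of 0.42 e at the reactant end of the path and C7 with a charge of 0.31 e at the transition state. Partner B has C8 with a charge of -0.23 e at the reactant end of the path and C8 with a charge of -0.16 e at the transition state.

On to energies. What follows is electronic energy at ωB97M-V/def2-TZVP on geometries from B3LYP-D3(BJ)/def2-SVP in the gas phase, with each barrier counted from the separated molecules, wherever nothing else is named. How high is the barrier? The calculation gives a barrier of 14.3 kcal/mol at ωB97M-V/def2-TZVP//B3LYP-D3(BJ)/def2-SVP in the gas phase, in electronic energy, above the separated molecules. And the bending of each partner? The electronic distortion energy of partner B at B3LYP-D3(BJ)/def2-SVP in the gas phase, 5.7 kcal/mol, is smaller than that of partner A, 24.4 kcal/mol. The 24.4 kcal/mol of electronic energy to distort partner A, the 5.7 kcal/mol of electronic energy to distort partner B and the electronic interaction energy of -22.1 kcal/mol between them add up to the barrier of 8.0 kcal/mol in electronic energy above the separated molecules at B3LYP-D3(BJ)/def2-SVP in the gas phase. Where does the step end? The calculation puts it at a reaction energy of -56.2 kcal/mol at ωB97M-V/def2-TZVP//B3LYP-D3(BJ)/def2-SVP in the gas phase, in electronic energy, between the separate, relaxed molecules of the two sides.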